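`C[C:3]1=[CH:9][CH:7]=[CH:1]C1.C[CH:4]=[O:2]>>C[C@@:3]12C[C@@H:1]([CH:7]=[CH:9]1)[C@@H:4](C)[O:2]2`

`C[C:3]1=[CH:9][CH:7]=[CH:1]C1.FC(F)(F)[CH:4]=[O:2]>>C[C@:3]12C[C@H:1]([CH:7]=[CH:9]1)[C@H:4](C(F)(F)F)[O:2]2`

One class holds both reactions shown: taken from left to right as drawn, either one is a hetero-Diels-Alder reaction of a diene with a heterodienophile.

Both reactions use the same ring diene, with a methyl group on C3 of its five-membered ring, and both build the same bridged skeleton from it. On the left-hand side of the methyl member stand that diene and acetaldehyde; on the left-hand side of the trifluoromethyl member stand that diene and trifluoroacetaldehyde. In both aldehydes the carbonyl carbon is C4 and the carbonyl oxygen is O2. The right-hand side of each reaction holds one molecule, a bridged bicycle with oxygen in a ring. Two bonds are new there: C1-C4 forms between one diene end and the carbonyl carbon, and C3-O2 forms between the other diene end and the carbonyl oxygen. These close a six-membered ring running C1, C4, O2, C3, C9, C7. No atoms come apart, but double bonds are gone: C1-C7, C9-C3 and C4-O2 each drop to a single bond. C7-C9, single on the left, rises to a double bond. The one group changed is the group on C4: methyl in the methyl member, trifluoromethyl in the trifluoromethyl member. On both sides of the reaction it sits directly on C4, an atom whose bonds change.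

For both members the reaction energy is taken between the separate, relaxed molecules of the two sides, right-hand side less left-hand side; the same structures, those optimised in the gas phase, are used in both media; lower means more negative or less positive, and a lower member is named only where the two differ by more than 1.0 kcal/mol; the level B3LYP-D3(BJ)/def2-SVP and electronic energy are common to the four reaction energies. Taken in the gas phase, the reaction energy is -10.1 kcal/mol in the methyl member's case and -20.1 kcal/mol in the trifluoromethyl member's; the difference comes to 10.0 kcal/mol, and the lower value belongs to the trifluoromethyl member. The methyl member's reaction energy in a conductor-like polarizable continuum model of acetonitrile amounts to -7.4 kcal/mol, the trifluoromethyl member's to -19.1 kcal/mol; the trifluoromethyl member's reaction energy is the lower of the two, by 11.7 kcal/mol. The difference, the trifluoromethyl member's reaction energy less the methyl member's, is itself a reaction energy: that of a formal exchange, the trifluoromethyl member's reaction run forwards and the methyl member's run backwards. The shifts from the gas phase to the conductor-like model of acetonitrile are +2.7 kcal/mol (the methyl member) and +1.0 kcal/mol (the trifluoromethyl member); that takes the difference from -10.0 kcal/mol to -11.7 kcal/mol: a change of 1.7 kcal/mol. The count for this class covers 479 pairs built from 470 reactions: the median sizes are 2.1 kcal/mol for the shift of a reaction energy and 0.6 kcal/mol for the change of a difference; in eight pairs out of ten the change stays at 1.3 kcal/mol or less; ranking is possible in the gas phase for 337 pairs: in the conductor-like model of acetonitrile the ranking comes out the same in 318, opposite in 1, too close to call in 18; this pair is part of that count. Given a further pair from this class, take the difference as it stands in the gas phase and use that value in the conductor-like model of acetonitrile: eight pairs out of ten stay within 1.3 kcal/mol; of the 337 ranked pairs the ranking survives in 318; for a single reaction energy the median shift is 2.1 kcal/mol, two times the difference's 0.6 kcal/mol or more; the accuracy of the continuum model is not what these counts test. This pair's own difference changes by 1.7 kcal/mol between the two settings, outside the rule's 1.3 kcal/mol; in the gas phase as in the conductor-like model of acetonitrile, the lower reaction energy belongs to the trifluoromethyl member.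

How often such an estimate holds was counted on some computed cases of the class; for further cases it may hold less often.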